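`C[C:4](C(F)F)=[CH2:7].Clc1ccc([C:2](=[O:5])[O:10][OH:6])cc1`

With one group changed on C2, from 4-chlorophenyl in `O=C(OO)c1ccc(Cl)cc1` to 3-cyanophenyl in `N#Cc1cccc(C(=O)OO)c1`, what happens to the barrier and the transition state of the reaction with `C=C(C)C(F)F`?

The 4-chlorophenyl member reacts as `C[C:4](C(F)F)=[CH2:7].Clc1ccc([C:2](=[O:5])[O:10][OH:6])cc1>>C[C@@:4]1(C(F)F)[CH2:7][O:6]1.Clc1ccc([C:2]([OH:5])=[O:10])cc1`, and the 3-cyanophenyl member differs from it in the aryl group alone. In both, C7-O6, C4-O6 and H6-O5 form, while O6-H6 and O6-O10 break. The varied group sits on C2, and C2 stands in none of those five bonds; it is joined to O5 and O10, which each gain or lose a bond. Does a change at this position reach the barrier? Which of the five bonds differ between the members at the transition state?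

Unless the sentence names something else, read every energy as electronic energy at ωB97M-V/def2-TZVP on geometries from B3LYP-D3(BJ)/def2-SVP in the gas phase and every barrier as measured from the separated molecules. For the barrier itself, going from the 4-chlorophenyl member to the 3-cyanophenyl member lowers the barrier in electronic energy above the separated molecules at ωB97M-V/def2-TZVP//B3LYP-D3(BJ)/def2-SVP in the gas phase by 1.1 kcal/mol, from 24.1 kcal/mol to 23.0 kcal/mol.

Now the two transition states. Charges are IAO charges and bond orders are Wiberg bond orders in the IAO basis, at B3LYP-D3(BJ)/def2-SVP. O5 is bonded to C2. The next bond to ask about is H6-O5. The calculation finds H6-O5 measuring 1.57 Å at the transition state of the 4-chlorophenyl member, and H6-O5 measuring 1.60 Å at the transition state of the 3-cyanophenyl member.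

How does that contact stand against O6-H6, the bond the hydrogen leaves? O6-H6 at the transition state of the 4-chlorophenyl member, 1.02 Å, is shorter than H6-O5, 1.57 Å, and H6-O5 at the transition state of the 3-cyanophenyl member, 1.60 Å, is longer than O6-H6, 1.02 Å. In progress, at the transition state of the 4-chlorophenyl member, H6-O5 and O6-H6 are about equally far along, and H6-O5 and O6-H6 are about equally far along at the transition state of the 3-cyanophenyl member.

O10, the other neighbour of C2, carries O6. What of O6-O10? O6-O10 is further along than H6-O5 at the transition state of the 4-chlorophenyl member, and at the transition state of the 3-cyanophenyl member, H6-O5 is less advanced than O6-O10.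

Then C7 and C4, the two alkene carbons: how evenly does O6 reach them? C7-O6 at the transition state of the 4-chlorophenyl member, 2.05 Å, and C4-O6, 2.06 Å, are about the same, and C7-O6 at the transition state of the 3-cyanophenyl member, 2.06 Å, and C4-O6, 2.08 Å, are about the same. As for progress, at the transition state of the 4-chlorophenyl member, C7-O6 and C4-O6 are about equally far along, and C7-O6 and C4-O6 are about equally far along at the transition state of the 3-cyanophenyl member. Against the hydrogen transfer, C7-O6 is further along than H6-O5 at the transition state of the 4-chlorophenyl member, and C7-O6 is further along than H6-O5 at the transition state of the 3-cyanophenyl member.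

Set side by side, the two members are about the same in the C7-O6 distance, the C4-O6 distance, the O6-H6 distance, the O6-O10 distance, the charge on C7, the charge on C4, the charge on O6, the charge on H6, the charge on O10 and the charge on O5, all at the transition state. Along the path, the transition state is early in both members.

At the end of the step, the reaction energy in electronic energy between the separate, relaxed molecules of the two sides at ωB97M-V/def2-TZVP//B3LYP-D3(BJ)/def2-SVP in the gas phase for the 4-chlorophenyl member, -51.2 kcal/mol, and that for the 3-cyanophenyl member, -51.8 kcal/mol, are about the same.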